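First look, with no numbers yet. What stands on the page? `CC(C)C[C@H:5]([C:2]#[CH:8])[O:9][S:6]C>>CC(C)C[CH:5]=[C:2]=[CH:8][S@@:6](C)=[O:9]`

The step drawn here, read from left to right, is a [2,3]-sigmatropic rearrangement of a propargylic sulfenate to an allenyl sulfoxide.

The forecaster pictured O9, C5, C2, C8 and S6 closing into a five-membered cyclic transition state.

I read the drawing atom by atom. C5 carries the isobutyl group, the alkyne and O9. O9 is bonded to S6, and S6 carries a methyl group. C8 is the terminal alkyne carbon and bears one hydrogen. On the right, S6 sits on C8 and keeps O9. So C5-O9 breaks and C8-S6 forms. C2-C5 rises to a double bond, and so does O9-S6. C8-C2 is drawn triple on the left and double on the right. That settles the bookkeeping.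

Now the height of the step. The forecaster argued that a large, polarizable sulfur and a weak oxygen-sulfur bond would make the step clearly downhill. The forecaster thought the new sulfinyl group would be strongly stabilized. The forecaster judged that the isobutyl group on C5 would not hinder the cyclic geometry. It thought the methyl on sulfur would play no part. It reasoned that the lone hydrogen on C8 would leave that carbon open to sulfur. The forecaster guessed a figure for the barrier from these points.

Next the geometry. The forecaster expected the carbon-oxygen bond to be stretched well beyond a normal single bond and to be short of breaking. The forecaster argued that the carbon-sulfur contact should be long, since such bonds were long by nature and the energy released would let bonding begin at a distance. The forecaster pictured the old bond and the new one each partway through its change. It expected the alkyne to be only partly bent toward the allene. It judged the transition state to be central.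

That is the whole forecast. I go to the calculation now, and I take the energy of the step to begin with. Here the level is ωB97X-D/def2-TZVP//B3LYP-D3(BJ)/def2-SVP in the gas phase, energies are told in electronic energy and a barrier is measured from the minimum at the reactant end of the path, save where something else is named. The calculation gives a barrier of 20.5 kcal/mol in electronic energy above the minimum at the reactant end of the path at ωB97X-D/def2-TZVP//B3LYP-D3(BJ)/def2-SVP in the gas phase. The blind forecast of 22.0 kcal/mol for the barrier in electronic energy above the minimum at the reactant end of the path at ωB97X-D/def2-TZVP//B3LYP-D3(BJ)/def2-SVP in the gas phase proved 1.5 kcal/mol too high, which counts as a hit.

I commit to that height and look across the whole step. Between its two ends comes a reaction energy that comes to -8.0 kcal/mol in electronic energy between the minima at the two ends of the path at ωB97X-D/def2-TZVP//B3LYP-D3(BJ)/def2-SVP in the gas phase. What about the course of the path? Along the path the bonds change in one stage.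

I take the breaking bond next. The reactant has C5-O9 measuring 1.44 Å at the reactant end of the path. The optimised saddle point has C5-O9 measuring 1.91 Å at the transition state. The forecast of 1.95 Å for C5-O9 proved 0.04 Å too long, which counts as a hit.

On to the bond between carbon and sulfur. The product shows C8-S6 measuring 1.84 Å at the product end of the path. In the computed saddle point I find C8-S6 measuring 2.38 Å at the transition state. The forecast of 2.45 Å for C8-S6 proved 0.07 Å too long, which counts as a hit.

Distances alone will not do, and I want a second measure. Here the bond orders are of Wiberg's kind, in the IAO basis and the charges are IAO charges, at B3LYP-D3(BJ)/def2-SVP. The new bond carries a C8-S6 bond order of 0.35 at the transition state, and the old one carries a C5-O9 bond order of 0.46. Around the ring I find a C2-C5 bond order of 1.36, an O9-S6 bond order of 1.12 and a C8-C2 bond order of 2.42.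

I check the charges on the two heteroatoms. S6 goes with 0.32 e on S6 at the reactant end of the path and 0.66 e on S6 at the transition state. O9 goes with -0.50 e on O9 at the reactant end of the path and -0.66 e on O9 at the transition state.

One question remains: how far has the step come at the saddle point? C8-S6 has made 44% of its change in bond order. C5-O9 has made 51% of its change in bond order. The two forming and breaking bonds have made 47% of their change in bond order on average, and the calculation adds a synchronicity of 0.92 at the transition state. The blind forecast that the transition state would be central holds: this is a central transition state.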